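The ring in which the bonds change holds five reacting atoms at the saddle point, and the reaction as drawn names them: `[CH2:7]=[N+:2]=[N-:3].COC[C:5](C)=[CH2:9]>>COC[C@:5]1(C)[N:3]=[N:2][CH2:7][CH2:9]1`. They are C7, N2 and N3 from one molecule, C5 and C9 from the other. As drawn, from left to right, this step is a 1,3-dipolar cycloaddition of a diazo compound to an alkene.

What is the first molecule? It is diazomethane, `[CH2:7]=[N+:2]=[N-:3]`, a chain of three heavy atoms. C7 is a methylene end carrying two hydrogens and joined by a double bond to the central atom N2. N2 bears a formal positive charge. A double bond joins it to the terminal atom N3, which bears a formal negative charge.

What is the second molecule? It is the alkene `[CH2:9]=[C:5](C)COC`, with a double bond between C9 and C5. C9 is a methylene end carrying two hydrogens. C5 carries no hydrogen: it bears a methyl group and a methoxymethyl group, whose ether oxygen stands one carbon away from C5.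

Which atoms of the two molecules become bonded? The two ends of the chain meet the two ends of the double bond: C7-C9 forms, and N3-C5 forms. The methylene carbon of the diazo compound thus joins the methylene carbon of the alkene, while the terminal nitrogen joins the substituted carbon.

What happens to the bonds already there? C7-N2 drops to a single bond, and C9-C5 drops to a single bond. As drawn, a double bond joins N2 and N3 on both sides of the arrow.

What is new in the product? In `COC[C@@:5]1(C)[CH2:9][CH2:7][N:2]=[N:3]1`, a ring closes through N3, N2, C7, C9 and C5, and the formal charges are gone. C5 now bears N3 and C9 along with its methyl and methoxymethyl groups, and it is drawn with one configuration.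

Counted from the separated molecules; in this class two molecules meet at the saddle point; all at B3LYP-D3(BJ)/def2-SVP, geometries and harmonic frequencies too, as ideal gases at 298.15 K and 1 atm each. A Gibbs free energy of activation adds to the electronic barrier the changes in zero-point energy, thermal enthalpy and, times minus the temperature, entropy. A correction of +13.4 kcal/mol leads from 13.1 kcal/mol in electronic energy to 26.5 kcal/mol in free energy. Two molecules become one unit at the saddle point, so free motion turns into vibration: the entropy term alone comes to +12.5 kcal/mol. 641 reactions of the class are counted: their median correction is +14.4 kcal/mol, and four of five run from +13.4 kcal/mol to +15.5 kcal/mol; here it lies at the lower end of that range. Adding 14.4 kcal/mol to the electronic barrier of each of these reactions gave the one in free energy to within 1.1 kcal/mol in at least four cases in five: the margin to keep. Here: 13.1 kcal/mol plus 14.4 kcal/mol makes 27.5 kcal/mol, against 26.5 kcal/mol computed: 1.0 kcal/mol apart, inside the margin.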